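Note to self, the step as drawn: `C(CCC[C@H]1CO[C@@]([C:9](=O)[O-:7])(C)OC1)c1nc(oc1C)-c1ccccc1.[CH3:1][Br:6]>>c1ccc(-c2oc(C)c(n2)CCCC[C@H]2CO[C@](C)([C:9]([O:7][CH3:1])=O)OC2)cc1.[Br-:6]`

The forecaster reasoned that O7 would attack C1 while bromide would leave from the opposite side. What happens here is a displacement of halide from an alkyl halide by a carboxylate. As drawn, O7-C1 forms and C1-Br6 breaks. The substrate is built on a six-membered ring with two oxygens; one ring carbon bears a methyl group and the carboxylate, and another bears a chain of four methylene groups that carries an oxazole with a phenyl group.

The forecaster judged that these remote groups would add little cost at the methyl carbon. The forecaster assumed that their main influence would come through the ring carbon attached to C9. The forecaster expected the carboxylate to be a delocalised and fairly weak nucleophile. It reasoned that the two ring oxygens near C9 would weaken it further. The carboxylate should be clearly less reactive than an alkoxide or hydroxide. Forming the ester and releasing bromide should be downhill because bromide would carry charge better than the carboxylate. The forecaster concluded that a real barrier should remain. A downhill step should have a transition state somewhat early to central. The forecaster expected C1-Br6 to stretch clearly beyond its reactant length. It expected O7-C1 to remain clearly longer than in the finished ester.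

Now the calculation. Behind both energies and geometries stands the neural network potential OrbMol v2. Counting starts at the partners' complex, in gas-phase electronic energy, except where stated. For the height of the step, the calculation yields a barrier of 12.8 kcal/mol. The blind guess of 13.0 kcal/mol for the barrier lay 0.2 kcal/mol too high. A single starting conformer underlies the barrier.

Next, how far the bonds have changed. Charges and Wiberg bond orders are those of GFN2-xTB. The saddle point shows an O7-C1 bond order of 0.31 at the transition state beside a C1-Br6 bond order of 0.58. In the carboxylate, the same structure has a C9-O7 bond order of 1.41. Around C1, the computed geometry has O7-C1-Br6 at 175° at the saddle point.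

Now the lengths, bond by bond. On the bromide side, the reactant has a C1-Br6 distance of 1.97 Å at the path's start, and the saddle point has C1-Br6 of length 2.39 Å in the transition structure. The guess of 2.33 Å for C1-Br6 proved 0.06 Å too short. On the oxygen side, the product has an O7-C1 separation of 1.46 Å in the path's last minimum, and the saddle point has an O7-C1 length of 2.03 Å at the saddle. The guess of 2.03 Å for O7-C1 turned out right to the printed digit. The potential aims to copy ωB97M-V with def2-TZVPD.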